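What sits on the reacting atoms of the reactant, `C[c:6]1[n:2][n:5](-c2cccnc2)[c:9](=O)[o:3]1`? On C6 there is a methyl group. On N5 there is a pyridine ring, bound through a ring carbon with one further carbon between that atom and the pyridine nitrogen. C9 carries a doubly bonded oxygen outside the ring, which makes it a carbonyl carbon. N2 and O3 carry no substituent: each is bonded to its two ring neighbours and to nothing else.

How are these atoms joined to one another? The reactant is built on a five-membered ring of two carbons, two nitrogens and one oxygen. N2 and N5 are neighbours, and O3 stands between C6 and C9. C6 is linked to N2 by the ring's one double bond, and N5 is linked to C9 by a single bond.

What does the step make of this ring? The reaction as drawn is `C[c:6]1[n:2][n:5](-c2cccnc2)[c:9](=O)[o:3]1>>C[C:6]#[N+:2][N-:5]c1cccnc1.O=[C:9]=[O:3]`. As drawn, from left to right, this step is a loss of carbon dioxide from a 1,3,4-oxadiazol-2(3H)-one to a nitrile imine.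

Which bonds go? Two bonds break, C6-O3 and N5-C9, and both are ring bonds. No new bond forms between atoms that were apart. With these two cuts the ring comes apart into two molecules. C9, O3 and the carbonyl oxygen leave as `O=C=O`, while C6, N2 and N5 remain joined in the open chain of `CC#[N+][N-]c1cccnc1`.

What becomes of the ring bonds that stay? C9-O3 rises to a double bond, and C9 then has a double bond to each of its two oxygens. C6-N2 rises to a triple bond. N2-N5 is drawn as a single bond on both sides of the arrow.

Where do the charges and the groups end up? The reactant is drawn with no formal charges. The chain of the product is drawn with a positive charge on N2 and a negative charge on N5. The methyl group stays on C6 and the pyridine ring stays on N5, at the two ends of that chain. The bonds that tie these two groups to the chain are absent from the bonds that change.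

At B3LYP-D3(BJ)/def2-SVP in the gas phase: electronic energies, counted from the minimum at the reactant end of the path; a bond's progress is the share made of its change in Wiberg bond order between the path's two ends. The step has a barrier of 53.1 kcal/mol and a reaction energy of +37.4 kcal/mol. The saddle point in numbers: C6-O3 2.30 Å (bond order 0.15) and N5-C9 1.76 Å (bond order 0.53).

70%: so far, on the mean, the two breaking bonds have come at the saddle point; over 89 steps of the class, computed alike, the median is 70%, and the middle eight tenths run from 68% to 70%: this step lies at the upper edge of that span, within a point of its end. Of these steps the half with a reaction energy of +38.3 kcal/mol or under has its saddle points at a median of 70%, the other half at 69%: within a point of each other: in this class the two halves do not part; this step is of the less uphill half. Beside two other classes computed alike, from the most downhill on, each with its median reaction energy and the median of how far the bonds have come at its saddle points: 70 steps of the kind a diimide reduction of an alkyne: -89.3 kcal/mol, 15%; 44 steps of the kind an uncatalysed four-centre hydrosilylation of an imine: -28.9 kcal/mol, 46%; this step's own class, 89 steps: +38.3 kcal/mol, 70%. In 99 of every 100 steps of this step's class the bond that stands in C6-O3's place is further along at the saddle point than the one in N5-C9's, in 0 the other way round; in 1 the two are level or no call can be made; in this step C6-O3 is the further along. Eight of ten or more of the steps of this step's class keep within 2 points of its median; allow for as much on a next step of the class.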